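Exam question: which bonds does the step below break, and what stands on each side of it?

The step as drawn is `N#C[C@:10]12[CH:5]=[CH:8][C@H:3]([CH2:11][CH2:4]1)[C:2](C(F)(F)F)=[C:1]2[N+](=O)[O-]>>N#C[c:10]1[cH:5][cH:8][cH:3][c:2](C(F)(F)F)[c:1]1[N+](=O)[O-].[CH2:11]=[CH2:4]`. As drawn, from left to right, this step is a retro-Diels-Alder loss of an alkene from a bicyclooctadiene to an arene.

On and next to the reacting atoms the drawing shows three groups: the cyano group on the bridgehead C10, the nitro group on C1 and the trifluoromethyl group on C2. The other bridgehead, C3, carries one hydrogen, and C4 and C11 are methylene carbons. The reactant is a single bridged molecule in which three two-carbon bridges link C10 and C3: C1 and C2 joined by a double bond, C5 and C8 joined by a double bond, and C4 and C11 joined by a single bond. Its two drawn stereocentres are C10 and C3; the product side has none.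

Two bonds break: C10-C4 and C3-C11. The drawing has no new bond between atoms that were apart in the reactant. The product side holds two molecules. One is ethene, built from C4 and C11, and its C11-C4 bond rises to a double bond. The other is a benzene ring of six carbons with three adjacent substituents and ring hydrogens on C5, C8 and C3. C10-C5, C10-C1, C8-C3 and C3-C2, drawn single in the reactant, gain double-bond character. C5-C8 and C2-C1, drawn double in the reactant, stand as ring bonds of the arene.

Energies, geometries and harmonic frequencies alike come from B3LYP-D3(BJ)/def2-SVP, gas phase; each reaction energy is the difference between the separate, relaxed molecules of the two sides: what the product side has, less what the reactant side has; the class is one in which one molecule becomes two. This step has an electronic reaction energy of 0.1 kcal/mol; with zero-point energy it stands at -4.3 kcal/mol: a correction of -4.4 kcal/mol. Zero-point energy is what vibrations hold even at absolute zero; two molecules made from one have fewer vibrations together than the one had. Over all 8,144 computed steps in which one molecule becomes two, whatever their class, none larger than 24 non-hydrogen atoms, the middle one of the corrections is -3.8 kcal/mol; four in five stay between -5.0 kcal/mol and -2.4 kcal/mol; so a step of no known class is estimated by its electronic reaction energy less 3.8 kcal/mol, with 1.4 kcal/mol as the margin. The 149 steps counted for this class have their median correction at -4.4 kcal/mol, and four in five of the corrections lie between -4.9 kcal/mol and -3.6 kcal/mol; the step told here stands inside that range. The reaction energy with zero-point energy of a further step of this class is estimated by its electronic reaction energy less 4.4 kcal/mol, the margin being 0.8 kcal/mol (how far that range reaches from its median); the margins told here describe the correction's spread, not the reaction energy's accuracy. This step by the coarser rule: -3.7 kcal/mol, against -4.3 kcal/mol from the calculation, a gap of 0.6 kcal/mol, inside that rule's margin of 1.4 kcal/mol. The class's rule on this step: 0.1 kcal/mol less 4.4 kcal/mol gives -4.3 kcal/mol, which is the computed value to the tenth; the nearer estimate is the class's.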